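`C[S@@:5]([CH2:9][CH3:8])=[N:7]C(=O)OC1CCC1`

Sulfur S5 carries three groups: a methyl group, an ethyl group attached through C9, and N7 on a double bond. N7 in turn carries a carbonyl group with a cyclobutyloxy group on it. The far end of the ethyl group is C8, and one of its hydrogens is H8, so H8 sits on the carbon next to the one bonded to sulfur. The step as drawn is `C[S@@:5]([CH2:9][CH3:8])=[N:7]C(=O)OC1CCC1>>[CH2:8]=[CH2:9].C[S:5][NH:7]C(=O)OC1CCC1`. One new bond forms, H8-N7, and two break, H8-C8 and C9-S5. C8-C9 rises to a double bond, S5-N7 drops to a single bond, and the methyl group stays on S5. As drawn, from left to right, this step is a syn elimination of a sulfilimine over five centres, the nitrogen taking the beta hydrogen, giving an alkene and a sulfenamide.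

A chemist who asks for the barrier of this step wants one number, but how many can be quoted for the same saddle point? What becomes of the number when the kind of energy changes, when the method changes, and when a solvent comes in? And where does the step end up?

What follows is electronic energy at ωB97M-V/def2-TZVP on geometries from B3LYP-D3(BJ)/def2-SVP in the gas phase, with each barrier counted from the reactant at its lowest located minimum, wherever nothing else is named. On that footing, the step faces a 36.0 kcal/mol barrier at ωB97M-V/def2-TZVP//B3LYP-D3(BJ)/def2-SVP in the gas phase, in electronic energy, above the reactant at its lowest located minimum.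

Now the kinds of energy, one at a time. With vibrations brought in at their zero point, the step shows a 32.2 kcal/mol barrier at ωB97M-V/def2-TZVP//B3LYP-D3(BJ)/def2-SVP in the gas phase, in electronic energy with zero-point energy, above the reactant at its lowest located minimum. Enthalpy comes next, with a 32.1 kcal/mol barrier at ωB97M-V/def2-TZVP//B3LYP-D3(BJ)/def2-SVP in the gas phase, in enthalpy, above the reactant at its lowest located minimum. The plain harmonic free energy brings a 31.8 kcal/mol barrier at ωB97M-V/def2-TZVP//B3LYP-D3(BJ)/def2-SVP in the gas phase, in free energy (harmonic, 1 atm), above the reactant at its lowest located minimum.

The treatment of low modes after Grimme gives each vibration an entropy between that of a harmonic oscillator and that of a free rotor, nearer the rotor the softer the vibration, while zero-point energy and enthalpy stay harmonic. Handled that way, the step has a 32.1 kcal/mol barrier at ωB97M-V/def2-TZVP//B3LYP-D3(BJ)/def2-SVP in the gas phase, in free energy (low modes after Grimme, 1 atm), above the reactant at its lowest located minimum. The standard state is the remaining choice. The harmonic route then gives a 31.8 kcal/mol barrier at ωB97M-V/def2-TZVP//B3LYP-D3(BJ)/def2-SVP in the gas phase, in free energy (harmonic, 1 M), above the reactant at its lowest located minimum, and the Grimme route gives a 32.1 kcal/mol barrier at ωB97M-V/def2-TZVP//B3LYP-D3(BJ)/def2-SVP in the gas phase, in free energy (low modes after Grimme, 1 M), above the reactant at its lowest located minimum.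

Next, keep the structures and change only the method. On the geometries optimised at B3LYP-D3(BJ)/def2-SVP, the saddle point's and those of the minima on both sides, the barrier in electronic energy above the reactant at its lowest located minimum in the gas phase comes to 25.8 kcal/mol at B3LYP-D3(BJ)/def2-SVP, 28.3 kcal/mol at B3LYP/6-31G(d), 29.2 kcal/mol at B3LYP-D3(BJ)/6-31G(d), 32.0 kcal/mol at PBE0-D3(BJ)/def2-TZVP and 36.0 kcal/mol at ωB97M-V/def2-TZVP. Each of the other methods can also be set against the one that made the geometries. Taking them in turn, with B3LYP-D3(BJ)/def2-SVP as the reference, B3LYP/6-31G(d)//B3LYP-D3(BJ)/def2-SVP gives a barrier, counted from the reactant at its lowest located minimum, that is 2.5 kcal/mol higher, in electronic energy in the gas phase. Then, with B3LYP-D3(BJ)/def2-SVP as the reference, B3LYP-D3(BJ)/6-31G(d)//B3LYP-D3(BJ)/def2-SVP gives a barrier, counted from the reactant at its lowest located minimum, that is 3.4 kcal/mol higher, in electronic energy in the gas phase. And for the remaining one, with B3LYP-D3(BJ)/def2-SVP as the reference, PBE0-D3(BJ)/def2-TZVP//B3LYP-D3(BJ)/def2-SVP gives a barrier, counted from the reactant at its lowest located minimum, that is 6.2 kcal/mol higher, in electronic energy in the gas phase.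

Solvent comes in at the end, with two solvents and two models for each. The barrier, counted from the reactant at its lowest located minimum, rises by 1.6 kcal/mol on the way from the gas phase into a conductor-like polarizable continuum model of acetonitrile, at B3LYP-D3(BJ)/def2-SVP, in electronic energy, and the barrier, counted from the reactant at its lowest located minimum, rises by 1.4 kcal/mol on the way from the gas phase into the SMD (solvation model based on density) continuum model of acetonitrile, at B3LYP-D3(BJ)/def2-SVP, in electronic energy. For the other solvent, the barrier, counted from the reactant at its lowest located minimum, moves by 0.9 kcal/mol on the way from the gas phase into a conductor-like polarizable continuum model of toluene, at B3LYP-D3(BJ)/def2-SVP, in electronic energy: the two values count as about the same. In its second model, the barrier, counted from the reactant at its lowest located minimum, moves by 0.1 kcal/mol on the way from the gas phase into the SMD (solvation model based on density) continuum model of toluene, at B3LYP-D3(BJ)/def2-SVP, in electronic energy: the two values count as about the same.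

That leaves the end of the path, with the two products apart from the starting sulfur compound. The step shows a reaction energy of -10.8 kcal/mol at B3LYP-D3(BJ)/def2-SVP in the gas phase, in electronic energy, between the minima at the two ends of the path. The path ends with a reaction energy of -5.2 kcal/mol at ωB97M-V/def2-TZVP//B3LYP-D3(BJ)/def2-SVP in the gas phase, in electronic energy, between the minima at the two ends of the path.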